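Here is my step, `[H]/N=[C:8](/[N:4]=[CH:3]/C(=C)O)[O:1]C>>C=C(O)[CH:3]([N:4]=[C:8]=N)[O:1]C`: what barrier does it have in two kinds of calculation, and what do I allow for on a next step of the same sort?

Start with the bonds. C3-O1 has to be made, and C8-O1 has to be broken. A class means here the same pattern of bonds that form, break or change their order, between the same elements; its members are steps of two public data sets, computed anew.

Now look at the molecule that holds those bonds. The reactant is an open chain with no ring in it. C8 carries three neighbours: an imino nitrogen with one hydrogen on it, joined by a double bond; N4, joined by a single bond; and O1, the oxygen of a methoxy group. N4 is joined by a double bond to C3. C3 bears one hydrogen and an enol unit, which is a carbon with a hydroxyl group and a methylene end attached by a double bond. Read along the chain, the heavy atoms run imino nitrogen, C8, N4, C3, enol carbon, with the methoxy group as a branch on C8.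

In this step the methoxy group changes its carbon, and O1 is the atom that leaves C8 and binds to C3. The methyl group stays on O1 throughout. C3-N4 drops to a single bond, and C8-N4 rises to a double bond. At the saddle point the reacting atoms O1, C3, N4 and C8 form a ring of four atoms.

The product has two new centres. C3 now bears the methoxy group, its hydrogen, N4 and the enol carbon, all by single bonds. C8 has lost its oxygen and stands between two double bonds to nitrogen, which makes a carbodiimide unit.

Both barriers are electronic energies in the gas phase, counted from the minimum at the reactant end of the path, on geometries from B3LYP-D3(BJ)/def2-SVP. From M06-2X/def2-TZVP to ωB97M-V/def2-TZVP this step's barrier goes from 56.3 kcal/mol to 53.6 kcal/mol: by -2.7 kcal/mol. Eight of ten of the 72 steps of its class computed alike show a move between -4.5 kcal/mol and -2.5 kcal/mol, with a median of -3.7 kcal/mol: this step lies inside that span. Add the class's median to a barrier at M06-2X/def2-TZVP: in eight of ten or more of these steps the sum lay within 1.2 kcal/mol of the barrier at ωB97M-V/def2-TZVP; on a next step of the class allow for as much. This step's own sum, 52.6 kcal/mol, misses its barrier at ωB97M-V/def2-TZVP by 1.0 kcal/mol: within the allowance; with nothing added the two barriers lie 2.7 kcal/mol apart; this step is itself among the 72 steps counted.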